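`C[C@H](Sc1ccc(Cl)cc1)[C:5](c1ccccc1)=[O:3].[RuH:6]<-1<-2<-3<-4<-5<-6(<-[cH]7[cH]2[cH]6[cH]5[cH]4[cH]37)[N](CC[NH2:1]1)S(=O)(C)=O`

Take the groups beside the metal first, as you asked, in this step from a ruthenium hydride and an aryl ketone to an alcohol and a ruthenium complex that has given up H6 and H1: `C[C@H](Sc1ccc(Cl)cc1)[C:5](c1ccccc1)=[O:3].[RuH:6]<-1<-2<-3<-4<-5<-6(<-[cH]7[cH]2[cH]6[cH]5[cH]4[cH]37)[N](CC[NH2:1]1)S(=O)(C)=O>>C[C@H](Sc1ccc(Cl)cc1)[C@@H:5](c1ccccc1)[OH:3].[Ru:6]<-1<-2<-3<-4<-56([N](CC[NH:1]6)S(C)(=O)=O)<-[cH]6[cH]5[cH]1[cH]2[cH]3[cH]64`. At the start Ru6 holds benzene and a mesylated ethylenediamine, and the hydride H6 sits on Ru6 while the proton H1 sits on N1. OrbMol v2 (a neural network potential) produced both geometries and energies. An ethane bridge joins N1 to the other nitrogen, and with Ru6 they form a chelate ring. The ketone carries a phenyl group on C5 and, beside it, a stereocentre bearing a methyl group and a chlorophenylthio group. The change drawn is a transfer of two hydrogens, one from ruthenium and one from nitrogen, to a carbonyl group. As the drawing has it, C5-H6 and O3-H1 form, and Ru6-H6 and N1-H1 break. C5 becomes a stereocentre in the alcohol, and Ru6 keeps its ring ligand and both nitrogens.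

The drawing leaves several things open. Do the partners stay apart at the ends? At the start and at the end the two drawn molecules make up one complex. No bond lengths are given for the start and the end, as too few were checked. Where does the phenyl group sit during the transfer? In the arrangement computed, the aromatic ring on C5 faces the ring ligand of Ru6. How far has each hydrogen travelled at the saddle point? The hydride still bridges metal and carbon at the transition state, nearer to carbon, while the proton is on the move. C5-H6 is 1.21 Å at the transition state, and at the transition state Ru6-H6 comes to 1.99 Å. For the proton, N1-H1 is 1.16 Å in the transition structure, and O3-H1 measures 1.35 Å in the transition structure. O3-C5 is 1.33 Å at the transition state, and at the transition state Ru6-N1 is 2.09 Å. At the transition state the angle Ru6-H6-C5 comes to 147°, and at the transition state the angle N1-H1-O3 comes to 167°.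

Now for the energies. OrbMol v2 aims to copy ωB97M-V/def2-TZVPD, and a small network trained at that level on similar steps corrected its electronic energies. Zero-point energy is not part of the electronic energies, and a hydrogen moves in this step. Barriers are counted from the first minimum, in gas-phase electronic energy. The path crosses a saddle point 15.1 kcal/mol above the start. Only one starting conformer and arrangement of the partners was followed. The end minus the start is 0.2 kcal/mol, too little to call one the lower. The other steps of the cycle were not computed. Do both hydrogens cross in one stretch? A stop on the way, at an ion pair in which only the hydride has moved, is not ruled out by this method, and it would mean a second saddle point.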